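Notes to self on this step. Start with the drawing: `CO/[CH:3]=[CH:4]/[CH:6]=[CH:8]/CCC/[CH:7]=[CH:1]/C(F)(F)F`. A methoxy group sits on C3, and a trifluoromethyl group sits on C1. C3 ends a run of two conjugated double bonds, C3-C4 and C6-C8, with the single bond C4-C6 between them. C7 and C1 share the third double bond. A chain of three methylene groups ties C8 to C7. C4 and C6 carry no group beyond hydrogen.

As drawn, from left to right, this step is an intramolecular Diels-Alder reaction.

Two bonds form, C3-C1 and C8-C7. C4-C6 rises to a double bond. C3-C4, C6-C8 and C1-C7 each drop to a single bond. The product, `CO[C@@H]1C=C[C@@H]2CCC[C@H]2[C@@H]1C(F)(F)F`, holds a six-membered ring fused to a five-membered ring.

From the structures alone, what should happen? The forecaster reasoned that the methoxy group would make the diene electron rich and that the trifluoromethyl group would make the dienophile electron poor. It reasoned that the methoxy group on C3 would push the largest donor coefficient to C8. It expected the largest acceptor coefficient on C7, next to the carbon that bears the trifluoromethyl group. The short tether should also hold C8 and C7 close to each other. The forecaster thought C3-C1 should suffer from poorer orbital matching, since it would join the two substituted carbons. So C8-C7 was expected to change before C3-C1. The forecaster concluded that both bonds would still form in one stage.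

On the height, the forecaster argued that the polarized partners should lower the barrier. The tether should remove much of the entropic cost, and the trans arrangement should add some cost back in the tether. The substituents at the trailing bond should add a little more. The forecaster judged the barrier from that balance. The forecaster expected the transition state near the middle of the path. It reasoned that pyramidalization and bond shortening would still have to be paid for at the saddle.

Now the calculation. Unless something else is named, an energy here is an electronic energy at B3LYP-D3(BJ)/def2-SVP in the gas phase, and a barrier is counted from the minimum at the reactant end of the path. Bond orders are Wiberg bond orders in the IAO basis.

How many stages does the path have? The blind forecast that the path would run in one stage holds: the path has a single stage.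

At the top of the climb, the thing to look at is the gap across each new bond: 46% into the stretch of the path in which the bonds change, the electronic energy at B3LYP-D3(BJ)/def2-SVP in the gas phase stands at 19.7 kcal/mol above the minimum at the reactant end of the path; C3-C1 is 2.40 Å long (bond order 0.30), C8-C7 is 2.06 Å long (0.46). How high is that top? The climb comes out as a barrier of 19.7 kcal/mol in electronic energy above the minimum at the reactant end of the path at B3LYP-D3(BJ)/def2-SVP in the gas phase. Beside it stands a barrier of 23.8 kcal/mol in electronic energy above the minimum at the reactant end of the path at ωB97M-V/def2-TZVP//B3LYP-D3(BJ)/def2-SVP in the gas phase. The blind forecast of 23.0 kcal/mol for the barrier in electronic energy above the minimum at the reactant end of the path at B3LYP-D3(BJ)/def2-SVP in the gas phase was 3.3 kcal/mol too high.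

Where on the path does the saddle point lie? The transition state comes at 46% of the stretch of the path in which the bonds change. As for its place, the blind forecast that the transition state would be central does not hold: judged by how far the bond changes have come, the transition state is early.

Do the two new bonds change together or one after the other? At the transition state, C3-C1 is less advanced than C8-C7. C8-C7 reaches half of its change at 48% of the stretch of the path in which the bonds change, and C3-C1 reaches half of its change at 59% of that stretch. On the sequence, the blind forecast that C8-C7 would change before C3-C1 along the path has the numbers leaning its way: they put C8-C7 ahead, though not by enough on every measure for a firm call.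

On the far side of the saddle point, the same two carbon-carbon contacts are what to check: 96% into the stretch of the path in which the bonds change, the electronic energy at B3LYP-D3(BJ)/def2-SVP in the gas phase stands at 7.2 kcal/mol below the minimum at the reactant end of the path; C3-C1 is 1.79 Å long (bond order 0.84), C8-C7 is 1.57 Å long (0.94). The point at 96% of that stretch is not the path's end: its energy stands 13.9 kcal/mol above the minimum at the product end of the path. The calculation gives a -21.1 kcal/mol reaction energy in electronic energy between the minima at the two ends of the path at B3LYP-D3(BJ)/def2-SVP in the gas phase.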